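Let us start with what stands on the reacting atoms in `C/[CH:2]=[CH:7]/[CH:5]=[CH:8]/C.COCC[CH:1]=[O:9]>>COCC[C@@H:1]1[C@@H:2](C)[CH:7]=[CH:5][C@@H:8](C)[O:9]1`. C2 and C8, the two ends of the diene, each carry a methyl group, and C7 and C5 between them carry hydrogen. C1 is the aldehyde carbon: it bears one hydrogen and a two-carbon chain that ends in a methoxy group, and O9 is its doubly bonded oxygen.

Reading across the arrow, C2-C1 forms and C8-O9 forms, so two bonds form and a ring of six atoms closes. C7-C5 rises to a double bond. C2-C7 drops to a single bond, as do C5-C8 and C1-O9.

The step drawn here, read from left to right, is a hetero-Diels-Alder reaction of a diene with a heterodienophile.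

Now someone at the back asks how high the barrier of this step is, and we have to ask back: which barrier? We have one saddle point and several ways to quote it. Which kind of energy do we mean, and from where do we count?

Let us fix the convention: what follows is electronic energy at ωB97M-V/def2-TZVP on geometries from B3LYP-D3(BJ)/def2-SVP in the gas phase, with each barrier counted from the separated molecules, wherever nothing else is named. On that footing the step has a barrier of 26.9 kcal/mol at ωB97M-V/def2-TZVP//B3LYP-D3(BJ)/def2-SVP in the gas phase, in electronic energy, above the separated molecules.

Let us walk through the kinds of energy, one at a time. Next on the board we write a barrier of 29.1 kcal/mol at ωB97M-V/def2-TZVP//B3LYP-D3(BJ)/def2-SVP in the gas phase, in electronic energy with zero-point energy, above the separated molecules. Beside it goes a barrier of 28.2 kcal/mol at ωB97M-V/def2-TZVP//B3LYP-D3(BJ)/def2-SVP in the gas phase, in enthalpy, above the separated molecules. The next entry is a barrier of 41.9 kcal/mol at ωB97M-V/def2-TZVP//B3LYP-D3(BJ)/def2-SVP in the gas phase, in free energy (harmonic, 1 atm), above the separated molecules.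

The treatment of low modes after Grimme gives each vibration an entropy between that of a harmonic oscillator and that of a free rotor, nearer the rotor the softer the vibration, while zero-point energy and enthalpy stay harmonic. With that treatment in place, we write a barrier of 42.7 kcal/mol at ωB97M-V/def2-TZVP//B3LYP-D3(BJ)/def2-SVP in the gas phase, in free energy (low modes after Grimme, 1 atm), above the separated molecules. Moving to the other standard state gives a barrier of 40.0 kcal/mol at ωB97M-V/def2-TZVP//B3LYP-D3(BJ)/def2-SVP in the gas phase, in free energy (harmonic, 1 M), above the separated molecules, and with the low modes after Grimme a barrier of 40.8 kcal/mol at ωB97M-V/def2-TZVP//B3LYP-D3(BJ)/def2-SVP in the gas phase, in free energy (low modes after Grimme, 1 M), above the separated molecules.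

Up to here every barrier has its zero at the separated molecules. What happens if the count begins at the complex that the two partners form? There the calculation has a barrier of 25.6 kcal/mol at ωB97M-V/def2-TZVP//B3LYP-D3(BJ)/def2-SVP in the gas phase, in electronic energy, above the complex of the two partners. From that same complex we also write a barrier of 29.7 kcal/mol at ωB97M-V/def2-TZVP//B3LYP-D3(BJ)/def2-SVP in the gas phase, in free energy (low modes after Grimme, 1 atm), above the complex of the two partners.

And with the method that built the geometries, how far apart do the two zeros lie? The barrier in electronic energy at B3LYP-D3(BJ)/def2-SVP in the gas phase counted from the complex of the two partners and that counted from the separated molecules lie 0.5 kcal/mol apart, which counts as about the same. One caution: in a basis of this size each partner borrows the other's basis functions once the two are close, which lowers the complex and the transition state by a few kcal/mol against the separated molecules (basis-set superposition).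

That leaves the question of where the step leads. We close on a -26.0 kcal/mol reaction energy at ωB97M-V/def2-TZVP//B3LYP-D3(BJ)/def2-SVP in the gas phase, in electronic energy, between the minima at the two ends of the path. Beside it stands a -23.0 kcal/mol reaction energy at B3LYP-D3(BJ)/def2-SVP in the gas phase, in electronic energy, between the minima at the two ends of the path. The transition state computed for this step is the exo one.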